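Here is the step as drawn: `CC[S+:2]([CH2:3][CH3:1])[CH-:5]C1CCC1>>[CH2:1]=[CH2:3].CC[S:2][CH2:5]C1CCC1`. Look at sulfur. S2 carries a positive charge and three carbon groups: one ethyl group that stays put, a second ethyl group made of C3 and C1, and C5. C3 is the carbon bonded to sulfur, and C1, the methyl end of that ethyl group, holds H1. C5 next door carries the negative charge, one hydrogen of its own and a four-membered carbon ring.

On the right-hand side the former H1 sits on C5. So H1-C5 forms, H1-C1 breaks and C3-S2 breaks. C1-C3 rises to a double bond, and those two carbons leave as the alkene `C=C`, while S2 stays on C5 in the sulfide `CCSCC1CCC1`. The step drawn here, read from left to right, is an alpha',beta elimination of a free sulfonium ylide over five centres, the ylide carbon taking the beta hydrogen, giving an alkene and a sulfide.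

The questions for anyone who works with such a molecule are plain. How high is the barrier to this hydrogen transfer and cleavage? And how far does that number differ from one level of theory to another? The saddle point and the minima on both sides were optimised at B3LYP-D3(BJ)/def2-SVP, and every other level here is a single point on those same geometries. Unless something else is named, an energy here is an electronic energy at B3LYP-D3(BJ)/def2-SVP in the gas phase and a barrier is counted from the reactant at its lowest located minimum.

Start with the shifts, each counted from the geometry's own level. The first new level exchanges the basis set and leaves out the dispersion term. From B3LYP-D3(BJ)/def2-SVP to B3LYP/6-31G(d)//B3LYP-D3(BJ)/def2-SVP the barrier, counted from the reactant at its lowest located minimum, rises by 1.8 kcal/mol; both barriers are in electronic energy in the gas phase. The next level keeps that basis set and puts the dispersion term back. From B3LYP-D3(BJ)/def2-SVP to B3LYP-D3(BJ)/6-31G(d)//B3LYP-D3(BJ)/def2-SVP the barrier, counted from the reactant at its lowest located minimum, rises by 1.3 kcal/mol; both barriers are in electronic energy in the gas phase. The remaining two levels each bring another functional and another basis set. From B3LYP-D3(BJ)/def2-SVP to M06-2X/def2-TZVP//B3LYP-D3(BJ)/def2-SVP the barrier, counted from the reactant at its lowest located minimum, rises by 8.6 kcal/mol; both barriers are in electronic energy in the gas phase. The last level makes the same kind of exchange, with a different functional again. From B3LYP-D3(BJ)/def2-SVP to ωB97X-D/def2-TZVP//B3LYP-D3(BJ)/def2-SVP the barrier, counted from the reactant at its lowest located minimum, rises by 9.5 kcal/mol; both barriers are in electronic energy in the gas phase.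

A chemist also wants the figures themselves, and they come in the same order of levels, with the geometry's own level in front. With the saddle point and the minima on both sides kept as optimised at B3LYP-D3(BJ)/def2-SVP, the barrier in electronic energy above the reactant at its lowest located minimum in the gas phase comes to 11.9 kcal/mol at B3LYP-D3(BJ)/def2-SVP, 13.7 kcal/mol at B3LYP/6-31G(d), 13.2 kcal/mol at B3LYP-D3(BJ)/6-31G(d), 20.5 kcal/mol at M06-2X/def2-TZVP and 21.4 kcal/mol at ωB97X-D/def2-TZVP.

What about the two ends of the step, the ylide on one side and the alkene and the sulfide on the other, each taken as a separate molecule? The starting point is a -26.4 kcal/mol reaction energy in electronic energy between the separate, relaxed molecules of the two sides at B3LYP-D3(BJ)/def2-SVP in the gas phase. Next comes a -33.5 kcal/mol reaction energy in electronic energy between the separate, relaxed molecules of the two sides at B3LYP/6-31G(d)//B3LYP-D3(BJ)/def2-SVP in the gas phase. Beside it stands a -27.8 kcal/mol reaction energy in electronic energy between the separate, relaxed molecules of the two sides at B3LYP-D3(BJ)/6-31G(d)//B3LYP-D3(BJ)/def2-SVP in the gas phase. The remaining two levels give a -25.1 kcal/mol reaction energy in electronic energy between the separate, relaxed molecules of the two sides at M06-2X/def2-TZVP//B3LYP-D3(BJ)/def2-SVP in the gas phase and a -24.4 kcal/mol reaction energy in electronic energy between the separate, relaxed molecules of the two sides at ωB97X-D/def2-TZVP//B3LYP-D3(BJ)/def2-SVP in the gas phase.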